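The molecule `c1(n(C)[cH:6][c:2]([c:8]2[o:10]c(cc21)CN1[C@@H](CN(S(C)(=O)=O)CC1)C)-[c:9]1[c:7]([O:5]CC2CC2)cnc[cH:3]1)=O` is built from a piperazine ring, a fused pair of furan and pyridone rings, a pyridine ring and, at the end of an ether chain, a cyclopropane ring. Both energies and geometries were computed with OrbMol v2 (a neural network potential). The piperazine ring carries a methyl group on a ring carbon and a methanesulfonyl group on its far nitrogen. Its remaining nitrogen, bonded to the methyl-bearing carbon, is tied through a methylene group to the furan carbon on the far side of O10 from C8. The furan ring shares with the pyridone ring the bond from C8 to an unlabelled carbon, and that carbon bears the carbonyl group. The pyridone nitrogen carries a methyl group and is bonded to C6. The pyridine ring is tied to the pyridone ring by the single bond C9-C2, and its nitrogen lies opposite C9. A methylene group links O5 to the cyclopropane ring.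

The motion here is a turn about C9-C2, in which the pyridine ring swings against the fused pair. The step is the passage of two linked aromatic rings through a common plane. Next to the axis, C7 bears an ether oxygen, C3 bears a hydrogen, C8 belongs to a fused ring and C6 bears a hydrogen.

The drawing leaves several things open. How far apart do the ring planes stand at the start, and at the transition state? Which atoms face each other as the rings pass? How near do O5 and H6 come, and H3 and O10? Does the bond C9-C2 change its length on the way? How much energy does the passage take, and do the start and the end differ?

The shape comes first. At the transition state C7 faces C6 and C3 faces C8. At the start the angle between the two ring planes is about 35°, at the transition state 1°, at the end about 35°. At the saddle point the torsion C7-C9-C2-C8 comes to -179°. Where C7 passes C6, O5···H6 closes to 1.99 Å at the saddle. Where C3 passes C8, H3···O10 closes to 2.07 Å at the saddle. C9-C2 is 1.48 Å at all three points.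

The energies follow. The measure is gas-phase electronic energy, from the starting form, if nothing else is said. The passage takes a climb of 2.0 kcal/mol in electronic energy to the saddle point, and the free energy profile gives 2.7 kcal/mol as the free energy of activation at 298 K (low modes treated after Grimme). The barrier rests on a single initial conformer. The end minus the start comes to 0.2 kcal/mol in electronic energy, and the two count as level. The free energy of the step at 298 K comes to -0.1 kcal/mol. The potential imitates ωB97M-V with def2-TZVPD. A limit of this walk remains to be stated. Only this passage was computed, not the one that brings C7 past C8.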